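Look at the ring on the board, `C[C:4]1=[C:3](CC#N)[CH2:1][S:9](=O)(=O)[CH2:6]1`, and count five atoms: S9, C1, C3, C4 and C6. The sulfur S9 carries two oxygen atoms and is bonded to the methylene carbons C1 and C6. Next to those carbons stand C3 and C4, joined by the ring double bond. What sits on them? C4 bears a methyl group and C3 bears a cyanomethyl group, while C1 and C6 carry no substituent at all.

Which bonds must change? C1-S9 and C6-S9 break, and the sulfur leaves with its two oxygen atoms. C1-C3 rises to a double bond, C4-C6 rises to a double bond, and C3-C4 drops to a single bond. What remains is the diene `C=C(C)C(=C)CC#N`, and what leaves is `O=S=O`.

What would you expect from the drawing alone? The forecaster reasoned that neither the methyl nor the cyanomethyl group would conjugate with the forming diene. It reasoned that the two groups would perturb the two carbon-sulfur bonds almost equally. It expected those bonds to change together, with neither one leading. The forecaster expected one smooth stage through a single transition state. The forecaster thought that the carbon-sulfur bonds would be strong and that both would need considerable stretching to reach the transition state. It guessed that the alkyl groups would bring the barrier down only slightly. The forecaster expected the products to lie above the reactant in electronic energy, so the transition state should sit roughly midway.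

Now walk along the path. What follows is electronic energy at B3LYP-D3(BJ)/def2-SVP in the gas phase wherever nothing else is named, with each barrier counted from the minimum at the reactant end of the path. Bond orders are Wiberg bond orders in the IAO basis.

Take the sulfur atom S9 and its two bonds to carbon, and stop in the middle of the stretch where the bonds change. 50% into the stretch of the path in which the bonds change, the electronic energy at B3LYP-D3(BJ)/def2-SVP in the gas phase stands at 21.0 kcal/mol above the minimum at the reactant end of the path; C1-S9 is 2.37 Å long (bond order 0.32), C6-S9 is 2.18 Å long (0.43).

Where does the transition state lie? The transition state lies at 51% of the stretch of the path in which the bonds change. The blind forecast that the transition state would be central holds: judged by how far the bond changes have come, the transition state is central.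

How high is that crest? The calculation arrives at a barrier of 21.0 kcal/mol in electronic energy above the minimum at the reactant end of the path at B3LYP-D3(BJ)/def2-SVP in the gas phase. Next to it stands a barrier of 34.7 kcal/mol in electronic energy above the minimum at the reactant end of the path at ωB97M-V/def2-TZVP//B3LYP-D3(BJ)/def2-SVP in the gas phase. For the height of the climb, the blind forecast of 34.0 kcal/mol for the barrier in electronic energy above the minimum at the reactant end of the path at B3LYP-D3(BJ)/def2-SVP in the gas phase lies 13.0 kcal/mol over the calculated value.

Do the two bonds to sulfur change together, or one after the other? Take each bond in turn. C1-S9 is half changed at 45% of the stretch of the path in which the bonds change, and C6-S9 is half changed at 53% of that stretch. The blind forecast that the two bonds would change together along the path has the numbers leaning against it: they put C1-S9 ahead, though not by enough on every measure for a firm call.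

Now go on toward the product end of the path, and look at what still ties S9 to C1 and C6. 97% into the stretch of the path in which the bonds change, the electronic energy at B3LYP-D3(BJ)/def2-SVP in the gas phase stands at 9.9 kcal/mol above the minimum at the reactant end of the path; C1-S9 is 2.84 Å long (bond order 0.05), C6-S9 is 2.71 Å long (0.09).

And the shape of the whole path, how many stages does it have? The blind forecast that the path would run in one stage holds: the path has a single stage.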